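Which bonds change in the step `COCC[CH2:9][C:4](=O)[N-:7][O:2][C:5](C)=O>>COCC[CH2:9][N:7]=[C:4]=O.C[C:5](=O)[O-:2]`, how far has each come at the transition state, and how high is the barrier?

C9-N7 has to form, while C9-C4 and N7-O2 have to break. C4-N7 rises to a double bond. As drawn, from left to right, this step is a Lossen rearrangement of an O-acyl hydroxamate anion to an isocyanate and a carboxylate ion.

C9 is the methylene end of a chain that ends in a methoxy group, and it starts out bonded to the carbonyl carbon C4. N7 bears the formal negative charge and stands between C4 and O2, and O2 carries the acetyl group through C5. So C9 has to move from carbon to the neighbouring nitrogen, and O2 departs with the acetyl group as the carboxylate ion. Does the loss of O2 from N7 run ahead of the arrival of C9 at N7, and where does the negative charge go?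

The two bonds that break begin with C9-C4 measuring 1.53 Å at the reactant end of the path and N7-O2 measuring 1.46 Å. The path has a single stage. Its saddle point, with a single imaginary frequency of 543i cm-1, shows 2.06 Å for C9-N7 and 1.75 Å for C9-C4 and 2.17 Å for N7-O2 at the transition state.

How far has each bond come? The bond orders are of Wiberg's kind, in the IAO basis and the charges are IAO charges, at B3LYP-D3(BJ)/ma-def2-SVP (with p functions on hydrogen). N7-O2 stands at 74% of its change in bond order at the transition state, while C9-C4 stands at 42% of its change in bond order. C9-N7 stands at 30% of its change in bond order, and on average the three forming and breaking bonds stand at 49% of their change in bond order. As for the sequence, along the path C9-N7 lags behind N7-O2, and along the path C9-C4 lags behind N7-O2. On the place of the transition state between reactant and product, the saddle point is central.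

The departing oxygen carries -0.28 e on O2 at the reactant end of the path and then -0.59 e on O2 at the transition state. The nitrogen carries -0.41 e on N7 at the reactant end of the path and then -0.30 e on N7 at the transition state.

How high is the climb? The setting, unless another is named: enthalpy, ωB97M-V/def2-TZVP//B3LYP-D3(BJ)/ma-def2-SVP (with p functions on hydrogen), a conductor-like polarizable continuum model of water, with a barrier measured from the reactant at its lowest located minimum; the geometries were optimised in that medium too. The calculation gives a 30.7 kcal/mol barrier above the reactant at its lowest located minimum, in enthalpy at ωB97M-V/def2-TZVP//B3LYP-D3(BJ)/ma-def2-SVP (with p functions on hydrogen) in a conductor-like polarizable continuum model of water. Where does the step end? It ends with a -26.7 kcal/mol reaction energy between the separate, relaxed molecules of the two sides, in enthalpy at ωB97M-V/def2-TZVP//B3LYP-D3(BJ)/ma-def2-SVP (with p functions on hydrogen) in a conductor-like polarizable continuum model of water.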